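What has to happen to the bonds in `CC(C)=[C:5]=[O:2].C[C:6](F)=[C:3]=O>>CC(C)=[C:5]1[O:2][C:3](=O)[C@@:6]1(C)F`, and how high is the barrier to it?

Start with the bonds that have to be made and broken. C6-C5 forms and joins the two molecules through carbon. C3-O2 forms and joins them through oxygen. No bond breaks outright as drawn: C6-C3 drops to a single bond, and C5-O2 drops to a single bond. All four changes belong to the same step.

Now look at the atoms that carry those bonds. In the dimethyl reactant, C5 is the middle atom of a cumulated chain: one double bond runs from it to O2, and another runs to the carbon that carries the two methyl groups. In the fluorine-bearing reactant, C3 is the middle atom of such a chain, with one double bond to its own oxygen and another to C6. C6 carries one methyl group and one fluorine.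

Follow each atom into the product. C5 keeps its double bond to the carbon with the two methyl groups, and that double bond now stands outside the ring. C5 also has C6 as a new neighbour. O2 now has single bonds to C5 and C3, so it is the oxygen in the ring. C3 keeps its own oxygen as a carbonyl group, and its other two bonds go to O2 and C6. C6 becomes a stereocentre, with its methyl group, its fluorine, C3 and C5 around it. Walk the path from C5 through O2, C3 and C6 and you close a four-membered ring that holds one oxygen. The methyl groups and the fluorine are carried along, and none of their bonds changes.

No structure was relaxed in a solvent: each number there rests on single points at the gas-phase geometries and is set against the gas phase; energies are electronic, at B3LYP-D3(BJ)/def2-SVP, the barrier counted from the complex of the two partners; 0.5 kcal/mol or less counts as about the same. The computed step has a barrier of 19.0 kcal/mol in the gas phase. In the conductor-like model acetonitrile lowers the barrier by 0.6 kcal/mol and toluene lowers it by 0.3 kcal/mol: the second counts as about the same as in the gas phase. In SMD acetonitrile lowers the barrier by 0.7 kcal/mol and toluene lowers it by 0.4 kcal/mol: the second counts as about the same as in the gas phase. Which of the two continuum models is used, the conductor-like one or SMD, moves the barrier by no more than 0.5 kcal/mol for either solvent. The charges are IAO charges. The labelled atoms are C5 and O2 of the dimethyl reactant and C3 and C6 of the fluorine-bearing reactant, and at them C6-C5 forms, C3-O2 forms, C6-C3 drops to a single bond and C5-O2 drops to a single bond. At the transition state the labelled atoms bear 0.20 e more charge, signs aside, than at the reactant end of the path. Take 100 steps computed alike whose labelled atoms bear over 0.10 e more charge, signs aside, at the transition state: acetonitrile in the conductor-like model lowers the barrier in 64 of them, leaves it about the same in 20 and raises it in 16; this step is among the 64 with the lower barrier; in SMD acetonitrile lowers this step's barrier.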